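The groups at the reacting atoms can be read straight from the drawn step, `COC(OC)[C:8](=[O:5])[CH:1]=[C:9]=[O:6].C[C:3]#[CH:2]>>COC(OC)[c:8]1[o:5][c:3](C)[cH:2][c:9](=[O:6])[cH:1]1`. The step drawn here, read from left to right, is a [4+2] cycloaddition of an alpha-oxoketene with an alkyne to a 4H-pyran-4-one. One reactant, `COC(OC)[C:8](=[O:5])[CH:1]=[C:9]=[O:6]`, carries a ketene unit in which C9 is double-bonded to O6 and to C1; C1 bears one hydrogen and is singly bonded to C8, the carbon of a ketone carbonyl with O5. C8 also bears a dimethoxymethyl group, whose two methoxy oxygens are attached to one carbon. The other reactant, propyne, `[CH:2]#[C:3]C`, has the triple bond C3-C2: C3 bears a methyl group, and C2 is the terminal carbon with one hydrogen. The product, `COC(OC)[c:8]1[cH:1][c:9](=[O:6])[cH:2][c:3](C)[o:5]1`, is one molecule with a six-membered ring made of C8, O5, C3, C2, C9 and C1. Two bonds are new on the product side: O5-C3 joins the carbonyl oxygen to the methyl-bearing alkyne carbon, and C9-C2 joins the ketene carbon to the terminal alkyne carbon. No drawn bond is lost outright. O5-C8 drops to a single bond, C1-C9 drops to a single bond, and C8-C1 rises to a double bond. C3-C2 changes from triple to double. The two levels differ in how the energy is computed, not in the structures: the geometries are those of B3LYP-D3(BJ)/def2-SVP; by reaction energy is meant the difference between the separate, relaxed molecules of the two sides; electronic energies in the gas phase are used throughout. This step's reaction energy is -61.0 kcal/mol at B3LYP-D3(BJ)/def2-SVP and -57.3 kcal/mol at ωB97M-V/def2-TZVP: the reaction energy shifts by +3.7 kcal/mol. Among the 277 steps counted for this class, the shift has a median of +6.0 kcal/mol, eight of ten from +4.5 kcal/mol to +7.2 kcal/mol; among those counted, this step lies under that span. Given a further step of the class, add 6.0 kcal/mol to the value at B3LYP-D3(BJ)/def2-SVP, and the result estimates that step's reaction energy at ωB97M-V/def2-TZVP, with a margin of 1.5 kcal/mol (how far that span reaches from its median); what the margin covers is the shift's spread among the counted steps, not the error of either level. For this step the rule yields -61.0 kcal/mol plus 6.0 kcal/mol, that is -55.0 kcal/mol, where ωB97M-V/def2-TZVP gives -57.3 kcal/mol, a gap of 2.3 kcal/mol, outside the margin.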